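On the left of `C[N:5]1[C:4](=O)[CH2:2][C@@H:9]1c1ccncc1>>C[N:5]=[C:4]=O.c1cc([CH:9]=[CH2:2])ccn1`, a methyl group sits on N5, a carbonyl oxygen on C4, two hydrogens on C2, and one hydrogen and a pyridine ring on C9. The step drawn here, read from left to right, is a [2+2] cycloreversion of a beta-lactam to an alkene and an isocyanate. The reactant `C[N:5]1[C:4](=O)[CH2:2][C@@H:9]1c1ccncc1` is a single molecule whose four-membered ring runs from N5 to C4, on to C2 and C9, and back to N5. N5 and C4 form the amide unit of that ring: the nitrogen is bonded to the carbonyl carbon and bears the methyl group as its one substituent outside the ring. C2 is a methylene carbon lying between the carbonyl carbon C4 and the ring carbon C9. C9 is the one stereocentre of the reactant, bonded to N5, to C2, to its hydrogen and to a carbon of the pyridine ring. That ring is attached through the carbon para to its ring nitrogen, and this nitrogen is bonded to no reacting atom. Two ring bonds break in this step: C2-C4 and C9-N5. The other two ring bonds remain: C2-C9 rises to a double bond, and N5-C4 rises to a double bond. Two molecules result. In methyl isocyanate, `C[N:5]=[C:4]=O`, N5 bears the methyl group and C4 bears two double bonds, to N5 and to its oxygen. In `[CH2:2]=[CH:9]c1ccncc1`, C9 bears one hydrogen and the pyridine ring, C2 is a terminal methylene carbon, and C9 is a stereocentre no more.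

On geometries from B3LYP-D3(BJ)/def2-SVP throughout: electronic energies in the gas phase, with barriers from the reactant at its lowest located minimum. At B3LYP/def2-SVP this step's barrier is 51.0 kcal/mol, at B3LYP-D3(BJ)/def2-SVP 51.1 kcal/mol: a move by +0.1 kcal/mol. For that change the class's median is 0.0 kcal/mol over 42 steps computed alike; eight of ten lie between -0.4 kcal/mol and +0.3 kcal/mol; this step lies inside that span. A small median move, 0.0 kcal/mol: on a next step of this class computed alike allow for 0.4 kcal/mol around the barrier at B3LYP/def2-SVP with the median added: so near the sum came to the barrier at B3LYP-D3(BJ)/def2-SVP in eight of ten or more of these steps. Tried on this step: 51.0 kcal/mol expected, 51.1 kcal/mol found at B3LYP-D3(BJ)/def2-SVP: off by 0.1 kcal/mol, inside the allowance.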